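What does this nitrile imine do to the alkene that carries the methoxy and nitro groups, and how far does the barrier of the step depend on the kind of calculation?

Start with what is drawn, the groups on and next to the reacting atoms: `[CH:7]#[N+:3][NH-:6].CO/[CH:2]=[CH:4]/[N+](=O)[O-]>>CO[C@H:2]1[CH:7]=[N:3][NH:6][C@@H:4]1[N+](=O)[O-]`. The step drawn here, read from left to right, is a 1,3-dipolar cycloaddition of a nitrile imine to an alkene.

Take the nitrile imine `[CH:7]#[N+:3][NH-:6]`. It is a chain of three heavy atoms. C7 at one end bears one hydrogen and no other substituent, and a triple bond joins it to N3. N3 carries the formal positive charge and has no hydrogen. N6 at the other end, singly bonded to N3, carries the formal negative charge and one hydrogen.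

Now take the alkene `CO/[CH:2]=[CH:4]/[N+](=O)[O-]`. A double bond joins C2 and C4, and each of these carbons bears one hydrogen. A methoxy group sits on C2, attached through its oxygen, and a nitro group sits on C4, attached through its nitrogen. The double bond is drawn with these two groups on opposite sides.

Two bonds form: C7-C2 joins the carbon end of the nitrile imine to the methoxy-bearing carbon, and N6-C4 joins its nitrogen end to the nitro-bearing carbon. C7-N3 drops to a double bond, and C2-C4 drops to a single bond. At the saddle point C7, N3, N6, C4 and C2 form a ring of five atoms.

What is new in `CO[C@H:2]1[CH:7]=[N:3][NH:6][C@@H:4]1[N+](=O)[O-]` is a five-membered ring closed through those two new bonds. N3 and N6 carry no formal charge in it, and C2 and C4 are drawn as stereocentres, with the methoxy group on C2 and the nitro group on C4.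

On geometries from B3LYP-D3(BJ)/def2-SVP throughout: electronic energies in the gas phase, with barriers from the separated molecules. This step's barrier is 11.7 kcal/mol at B3LYP/def2-SVP and 4.9 kcal/mol at B3LYP-D3(BJ)/def2-SVP: it moves by -6.8 kcal/mol. For that change the class's median is -6.6 kcal/mol over 173 steps computed alike; eight of ten lie between -7.9 kcal/mol and -5.7 kcal/mol; this step lies inside that span. In eight of ten or more of these steps the class's median, added to the barrier at B3LYP/def2-SVP, gave the barrier at B3LYP-D3(BJ)/def2-SVP to within 1.3 kcal/mol: on a next step of the class computed alike allow for that much. For this step the sum is 5.1 kcal/mol and the barrier at B3LYP-D3(BJ)/def2-SVP 4.9 kcal/mol: 0.2 kcal/mol apart, within the allowance.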